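`C[OH:3].[H]/N=[CH:4]\[CH2:5]C`

Look at the ring of four atoms at the saddle point, O3, H3, C5 and C4: every bond that changes in this step lies in it, and you read them off the reaction as drawn, `C[OH:3].[H]/N=[CH:4]\[CH2:5]C>>C[CH3:5].[H]/N=[CH:4]\[O:3]C`. The class of this step gathers steps that start from two molecules, drawn from a public data set and recomputed at one level, in each of which, as here, a carbon-hydrogen bond forms, a carbon-oxygen bond forms, a carbon-carbon bond breaks and a hydrogen-oxygen bond breaks. Membership goes by the changing bonds and by which of them share an atom, not by what else the molecules bear; the largest member has 10 non-hydrogen atoms.

What are the two molecules on the left? You have methanol, `C[OH:3]`, and an imine, `[H]/N=[CH:4]\[CH2:5]C`. In methanol, O3 bears a methyl group and H3. In the imine, C4 is doubly bonded to a nitrogen that carries a hydrogen, and C4 also bears one hydrogen of its own and C5. And C5? It is a methylene carbon with a methyl group on it, so the imine carbon carries an ethyl group.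

Which bonds must break? O3-H3 breaks in methanol, and C5-C4 breaks in the imine. Which bonds form? C5-H3 forms between the methylene carbon and the hydrogen from methanol, and C4-O3 forms between the imine carbon and the oxygen of methanol.

What do you find on the right? One product is ethane, `C[CH3:5]`, where C5 now bears three hydrogens, the former H3 among them. The other is `[H]/N=[CH:4]\[O:3]C`, where C4 now bears a methoxy group through O3 in the place of the ethyl group.

In this class two molecules meet at the saddle point; level, geometries and harmonic frequencies: B3LYP-D3(BJ)/def2-SVP; ideal gases, 298.15 K, 1 atm each; barriers count from the separated molecules. To reach a free energy of activation the electronic barrier is corrected for zero-point energy, for thermal enthalpy and, through minus the temperature times its change, for entropy. This step's barrier: 75.9 kcal/mol in electronic energy, 82.4 kcal/mol in free energy; the correction is +6.5 kcal/mol. The entropy term alone comes to +10.5 kcal/mol: at the saddle point two molecules move as one unit, and free motion has turned into vibration. Among 66 steps of this class the correction runs from +6.5 kcal/mol to +9.8 kcal/mol in four cases of five, with +7.8 kcal/mol as its median; the step told here lies at the lower end of that range. Adding 7.8 kcal/mol to the electronic barrier of each of these steps gave the one in free energy to within 2.0 kcal/mol in at least four cases in five: the margin to keep. Here: 75.9 kcal/mol plus 7.8 kcal/mol makes 83.7 kcal/mol, against 82.4 kcal/mol computed: 1.3 kcal/mol apart, inside the margin. This step's electronic barrier is better taken from ωB97M-V/def2-TZVP, which on the same geometries gives 84.4 kcal/mol.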